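`C[C@@H](CO)[NH:5][CH:8]=O`

Look at the ring of four reacting atoms at the saddle point, H8, C8, N5 and H5, in this step: `C[C@@H](CO)[NH:5][CH:8]=O>>C[C@@H](CO)[N:5]=[C:8]=O.[H][H]`. The steps classed with this one are steps that start from one molecule, taken from two public data sets and computed anew; they share one pattern of bonds with it: a hydrogen-hydrogen bond forms, a carbon-hydrogen bond breaks, a hydrogen-nitrogen bond breaks and a carbon-nitrogen single bond becomes a double bond. Membership goes by the changing bonds and by which of them share an atom, not by what else the molecule bears; the largest member has 8 non-hydrogen atoms.

Reactant: a formamide. The formyl carbon C8 carries H8 and a double-bonded oxygen, and it is joined to the amide nitrogen N5. N5 carries H5 and a secondary carbon, the stereocentre of the chain, which bears a methyl group, a hydroxymethyl group and one hydrogen. The two hydrogens in play sit on neighbouring atoms, H8 on C8 and H5 on N5, with the N5-C8 bond between them. Everything is drawn neutral, with no formal charge on any atom, and one molecule stands on the left of the arrow.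

Now the changes. C8-H8 breaks. N5-H5 breaks. H5-H8 forms, and this new bond is the whole of the second product, a hydrogen molecule. N5-C8 rises to a double bond. The other product is an isocyanate: N5 now bears no hydrogen, just the chain carbon and its double bond to C8, and C8 now bears two double bonds, one to N5 and one to its oxygen.

One level throughout, B3LYP-D3(BJ)/def2-SVP, geometries and harmonic frequencies included; 298.15 K, an ideal gas at 1 atm; in this class one molecule passes through the saddle point; each barrier is taken from the minimum at the reactant end of the path. To the electronic barrier are added the changes in zero-point energy and thermal enthalpy and the entropy term, which is minus the temperature times the change in entropy. This step has an electronic barrier of 84.0 kcal/mol; in free energy it stands at 76.7 kcal/mol: a correction of -7.3 kcal/mol. By itself the entropy term is -0.5 kcal/mol: on one molecule's way to the saddle point, translation and nearly all rotation stay as they were. Counted over 50 of the class's steps, the correction has a median of -7.0 kcal/mol; the middle four fifths reach from -8.6 kcal/mol to -6.2 kcal/mol; the step told here lies inside that range. On a further step of the class take 7.0 kcal/mol off the electronic barrier and keep a margin of 1.6 kcal/mol: that held in at least four of five counted steps. The rule's answer for this step is 77.0 kcal/mol, the calculated barrier 76.7 kcal/mol; they part by 0.3 kcal/mol: inside the margin.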